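Here is our board: `[Pd:3]([C@@H:5]([CH2:4]c1cc(C(=O)Nc2nc(C)ccc2)ncc1)C(OC)=O)(<-[P:6](C(C)(C)C)(C(C)(C)C)C(C)(C)C)[Cl:1]>>[PdH:3]<-1([Cl:1])(<-[CH:4](c2cc(C(Nc3nc(ccc3)C)=O)ncc2)=[CH:5]1C(=O)OC)<-[P:6](C(C)(C)C)(C(C)(C)C)C(C)(C)C`. We walk in from the methyl group on the far pyridine ring, whose carbon beside the ring nitrogen carries the amide nitrogen. The amide carbonyl sits on another pyridine ring, again on the carbon beside the ring nitrogen, and across that ring from its nitrogen stands C4, which bears H4. C4 leads to C5, which holds the methyl ester and sits on Pd3. As drawn, the step is a beta-hydride elimination at palladium. The ligands of Pd3 at the start include tri-tert-butylphosphine and chloride. At the start H4 and C4 are held by Pd3 in an agostic contact, which the drawing does not show. This is a single step of the cycle, from a complex treated as formed. In the drawing Pd3-H4 forms while C4-H4 breaks; C4 joins Pd3 as part of the bound alkene. The neural network potential OrbMol v2 produced both energies and geometries.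

The forecaster had the structures, the kind of step and a remark on the starting form, and no number. It read the start as already side-on, with H4 leaning into the open site on Pd3 and C4-H4 stretched, and it reasoned that with no ligand to lose and no rotation to make, the step was a short slide of hydrogen within a compact ring of atoms, pointing to a small barrier. It judged that the very bulky phosphine kept any competing donor off that site. Chloride opposite H4 seemed a weak partner that let a strong bond to hydride form there, and C5 opposite P6 looked like a strained pairing of strong donors, relieved when C5 became a weaker alkene donor. Against this it set the ester on C5, which it thought strengthened Pd3-C5 at a little cost, while the aryl group on C4 offered conjugation with the growing double bond to make up for its electron-poor pyridine ring. For the saddle point it pictured a form like the hydride-alkene product, with the bond from palladium to hydrogen forming early, Pd3-H4 almost a full bond and C4-H4 substantially broken.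

Now we follow the hydrogen on the board. C4-H4 is 1.23 Å in the starting form and 1.64 Å at the top of the barrier. On C4-H4 at the transition state the forecaster gave 1.48 Å, which is 0.16 Å too short. Pd3-H4 is 1.55 Å at the top of the barrier and 1.51 Å in the final form. For Pd3-H4 at the transition state the guess stood at 1.60 Å, 0.05 Å too long. Next we read the other contacts. In the starting form Pd3-C4 is 2.27 Å, at the top of the barrier 2.23 Å. Pd3-C5 measures 2.15 Å at the top of the barrier, against 2.05 Å in the starting form and 2.30 Å in the final form. C5-C4 goes from 1.48 Å through 1.41 Å at the top of the barrier to 1.36 Å. Pd3-P6 reads 2.34 Å at the top of the barrier, against 2.39 Å in the starting form and 2.30 Å in the final form. At the start C5 stands across Pd3 from P6, at the end the former H4 from Cl1; forms with the ligands rearranged were not examined. The bound alkene ends with its two groups on opposite sides of the double bond. OrbMol v2 approximates ωB97M-V/def2-TZVPD; a small network taught at this level on similar steps corrected the electronic energies. We now write energies on the board. The scale is gas-phase electronic energy, from the first minimum. The path crosses a saddle point 2.1 kcal/mol above the start. The path was traced from one starting conformer. The guess for the barrier, 6.0 kcal/mol, ended up 3.9 kcal/mol too high. The end minus the start comes to -0.7 kcal/mol, and the two count as level. One barrier of the step, forward or back, is near the error of the method. The electronic energies include no zero-point energy, and a hydrogen moves in this step.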